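What could the forecaster see? The structures, the bonds that change, the level and the medium; what it could not see was any number of the calculation. You get the same view now: `C1CCC(/[CH:1]=[S+:4]/[O-:7])C1.CC(=O)[C:6]#[CH:5]>>CC(=O)[C:6]1=[CH:5][O:7][S:4][C@@H:1]1C1CCCC1`.

As drawn, from left to right, this step is a 1,3-dipolar cycloaddition of a sulfine (a thiocarbonyl oxide) to an alkyne.

Partner A is `[O-:7]/[S+:4]=[CH:1]/C1CCCC1`, which bears C1, S4 and O7, and partner B is `[CH:5]#[C:6]C(C)=O`, which bears C5 and C6.

What can you read off the drawing before anyone computes a thing? In partner A, C1 carries a hydrogen and the cyclopentyl ring and is double-bonded to S4. S4 bears a formal plus charge and carries O7, which bears a formal minus charge. In partner B, the terminal C5 is triple-bonded to C6, and C6 carries the acetyl group. The product is a five-membered ring of C1, C6, C5, O7 and S4, with the acetyl group on C6 and the cyclopentyl ring on C1. Two bonds form, C1-C6 and O7-C5. In the ring, C6-C5 is drawn as a double bond and C1-S4 as a single one. Keep your eye on those two pairs of atoms, C1 with C6 and O7 with C5.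

So what did the forecaster make of this? The forecaster judged the pairing of a reactive sulfine with an activated alkyne and guessed a figure for the barrier from that alone. It expected both forming bonds to be still well stretched at the transition state. It also expected O7-C5 to be somewhat shorter than C1-C6. The forecaster argued that a carbon-oxygen bond should be intrinsically shorter than a carbon-carbon bond, and that O7 should attack the more electrophilic carbon. And the look of the saddle point? The forecaster reasoned that the strong release of energy should push it toward the reactants, but that the two-bond concerted character should keep it central.

Now turn to the calculation. It locates a saddle point with a single imaginary frequency of 407i cm-1. The reacting atoms at this transition state form a ring of five atoms.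

What about the carbon-carbon contact? The optimised structure has C1-C6 at 2.42 Å at the transition state. The forecast of 2.30 Å for C1-C6 is 0.12 Å shorter than the calculated value and counts as a hit.

And the contact to oxygen? Here the distance is O7-C5 at 1.96 Å. The forecast of 2.15 Å for O7-C5 is 0.19 Å longer than the calculated value.

You will want a yardstick for those distances. The path ends with C1-C6 at 1.52 Å at the product end of the path and O7-C5 at 1.33 Å.

What does the motion across the saddle look like? C1-C6 makes up 36% of the stretching of the two forming bonds in the imaginary mode, and O7-C5 makes up 64% of the stretching of the two forming bonds in the imaginary mode.

How far have the bonds come? Charges are IAO charges and bond orders are Wiberg bond orders in the IAO basis, at B3LYP-D3(BJ)/def2-SVP. The saddle point carries a C1-C6 bond order of 0.24 at the transition state and an O7-C5 bond order of 0.39. The three bonds already in place show a C1-S4 bond order of 1.41, a C6-C5 bond order of 2.42 and an O7-S4 bond order of 1.11. C1-C6 has covered 24% of the way to its product bond order, and O7-C5 has covered 33% of the way to its product bond order. The two forming bonds have made 28% of their change in bond order on average. Concerning the position of the saddle point, the blind forecast that the transition state would be central does not hold: the saddle point is early.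

Which way does charge run between the partners? Partner A has given up 0.09 e of charge at the transition state, and partner B has taken up 0.09 e of charge at the transition state. Look at two of the atoms that meet. O7 starts with -0.81 e on O7 at the reactant end of the path and stands with -0.66 e on O7 at the transition state. C5 starts with -0.15 e on C5 at the reactant end of the path and stands with -0.08 e on C5 at the transition state. Of the two orbital pairings, the gap from the HOMO of partner A to the LUMO of partner B at B3LYP-D3(BJ)/def2-SVP, 4.8 eV, is smaller than the gap from the HOMO of partner B to the LUMO of partner A at B3LYP-D3(BJ)/def2-SVP, 5.5 eV.

Energies come next, and barriers are counted from the separated molecules; unless something else is named they are given in electronic energy, in the gas phase, at ωB97M-V/def2-TZVP//B3LYP-D3(BJ)/def2-SVP. What does it cost to bring the partners into shape, and what comes back from their contact? The 12.3 kcal/mol of electronic energy to distort partner A, the 8.1 kcal/mol of electronic energy to distort partner B and the electronic interaction energy of -14.6 kcal/mol between them add up to the barrier of 5.8 kcal/mol in electronic energy above the separated molecules at B3LYP-D3(BJ)/def2-SVP in the gas phase.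

What separates the two ends of the path? The calculation has a reaction energy in electronic energy between the separate, relaxed molecules of the two sides at ωB97M-V/def2-TZVP//B3LYP-D3(BJ)/def2-SVP in the gas phase that comes to -60.3 kcal/mol.

That leaves the height of the climb, the first thing the forecaster put a figure on. In the calculation, with the saddle point and the minima on both sides kept as optimised at B3LYP-D3(BJ)/def2-SVP, the barrier in electronic energy above the separated molecules in the gas phase comes to 5.8 kcal/mol at B3LYP-D3(BJ)/def2-SVP, 14.7 kcal/mol at ωB97X-D/6-311+G(d,p), 11.2 kcal/mol at ωB97X-D/def2-SVP, 20.1 kcal/mol at ωB97X-D/def2-TZVP and 17.4 kcal/mol at ωB97M-V/def2-TZVP. The blind forecast of 14.0 kcal/mol for the barrier in electronic energy above the separated molecules at ωB97M-V/def2-TZVP//B3LYP-D3(BJ)/def2-SVP in the gas phase lies 3.4 kcal/mol under the calculated value.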